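The two reactions as drawn, the 4-fluorophenyl member first: `CO[C:2](=[CH2:4])[O:9][CH2:8][C:5]#[C:1]c1ccc(F)cc1>>CO[C:2]([CH2:4][C:1](c1ccc(F)cc1)=[C:5]=[CH2:8])=[O:9]`, and then the cyclopentyl member: `CO[C:2](=[CH2:4])[O:9][CH2:8][C:5]#[C:1]C1CCCC1>>CO[C:2]([CH2:4][C:1](C1CCCC1)=[C:5]=[CH2:8])=[O:9]`.

Read from left to right, both reactions drawn here are of one class: each is a propargyl Claisen-type [3,3]-sigmatropic rearrangement to an allene.

The one change between the two structures is the group on C1. The 4-fluorophenyl member has a benzene ring there, joined to C1 through one ring carbon, with fluorine on the ring carbon opposite. The cyclopentyl member has a saturated ring of five carbons, also joined to C1 through one ring carbon. C1 gains a bond in this step, so the group sits directly on a reacting atom.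

The rest of the drawing is shared. Each starting molecule is a ketene acetal: C2 carries a methoxy group and O9, and is double-bonded to the methylene carbon C4. O9 is joined to the methylene carbon C8, and C8 is joined to the alkyne C5-C1.

In both reactions the new carbon-carbon bond C4-C1 forms and O9-C8 breaks. C2-O9 rises to a double bond, C4-C2 drops to a single bond, C8-C5 rises to a double bond, and the triple bond C5-C1 becomes a double bond. The reacting atoms form a ring of six atoms at the transition state.

Each product is an allene: C1, C5 and C8 stand in a row, joined by double bonds, with C8 a methylene end. C1 also holds the changed group and C4, now a methylene link to C2. C2 and O9 make up the carbonyl of a methyl ester, with the methoxy group still on C2.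

Both kinds of energy are computed on one set of geometries, optimised at B3LYP-D3(BJ)/def2-SVP, with the harmonic frequencies from there; the two barriers have the same kind of zero: the reactant at its lowest located minimum; a gap is called only where it is larger than 1.0 kcal/mol; the numbers compared are barriers at B3LYP-D3(BJ)/def2-SVP in the gas phase; zero-point-corrected means that the zero-point energy of the harmonic vibrations is added to the electronic energy.

For the 4-fluorophenyl member the barrier in electronic energy is 20.7 kcal/mol, for the cyclopentyl member it is 22.0 kcal/mol; between the two lies a gap of 1.3 kcal/mol, the 4-fluorophenyl member being the lower.

In the zero-point-corrected energy one finds a barrier of 19.0 kcal/mol for the 4-fluorophenyl member and of 20.3 kcal/mol for the cyclopentyl member; the gap is 1.3 kcal/mol, and the lower barrier is the 4-fluorophenyl member's.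

The change from electronic energy to the zero-point-corrected energy moves the 4-fluorophenyl member's barrier by -1.7 kcal/mol and the cyclopentyl member's by -1.7 kcal/mol; the gap, the cyclopentyl member's barrier less the 4-fluorophenyl member's, stays at +1.3 kcal/mol: unchanged to the tenth.

Across 100 counted pairs of 73 reactions in this class, the sizes of the moves have these medians: 2.0 kcal/mol for a barrier, 0.2 kcal/mol for a gap; for eight of ten gaps the move is 0.4 kcal/mol or less; 77 of the pairs have a gap that is called in electronic energy: in the zero-point-corrected energy the order is kept in 76 of these, turned round in none and too close to call in 1; this pair is one of those counted.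

If a further pair of this class is in question, what the gap is in electronic energy serves as the estimate in the zero-point-corrected energy, and eight of ten stay within 0.4 kcal/mol of that; the barriers themselves move at least twice as far: 2.0 kcal/mol in the median against 0.2 kcal/mol; these numbers are on the change of the kind of energy alone, not on how true the harmonic treatment is.

Worked on this pair: a move of 0.0 kcal/mol, within the allowance of 0.4 kcal/mol; the pair's order holds: the 4-fluorophenyl member has the lower barrier in electronic energy and in the zero-point-corrected energy.

How often such an estimate holds was counted on some computed cases of the class; for further cases it may hold less often.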